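`COC/[CH:6]=[S+:4]/[O-:8].C[C:1]#[C:5]Br>>COC[C@@H:6]1[S:4][O:8][C:5](Br)=[C:1]1C`

`CC(C)/[CH:6]=[S+:4]/[O-:8].C[C:1]#[C:5]Br>>CC(C)[C@@H:6]1[S:4][O:8][C:5](Br)=[C:1]1C`

The two reactions shown share their class: either one, taken from left to right as drawn, is a 1,3-dipolar cycloaddition of a sulfine (a thiocarbonyl oxide) to an alkyne.

The methoxymethyl member and the isopropyl member share one partner on the left-hand side: an alkyne in which C1 is triple-bonded to C5, with a methyl group on C1 and bromine on C5. The other partner in each is a sulfine, in which C6 is double-bonded to S4 and S4 carries O8, with a formal positive charge on S4 and a formal negative charge on O8. The right-hand side of each reaction is one molecule with a five-membered ring of C6, S4, O8, C5 and C1, and it carries no formal charges. Two bonds form, C6-C1 and O8-C5, and each joins one partner to the other. The C6-S4 bond drops to a single bond. The C1-C5 bond is a triple bond on the left-hand side and a double bond in the ring. The one group that is changed is the group on C6: methoxymethyl in the methoxymethyl member, isopropyl in the isopropyl member. On each side of both reactions this group is bonded directly to C6, an atom whose bonds change.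

The four numbers rest on the structures optimised at B3LYP-D3(BJ)/def2-SVP; neither the kind of energy nor the medium changes: each number is an electronic reaction energy in the gas phase; lower means more negative or less positive, and a lower member is named only where the two differ by more than 1.0 kcal/mol; either member's reaction energy is a difference between the separate, relaxed molecules of the two sides: right-hand side less left-hand side. The methoxymethyl member has a reaction energy of -60.7 kcal/mol at B3LYP/def2-SVP, the isopropyl member one of -57.8 kcal/mol; the difference comes to 2.9 kcal/mol, and the lower value belongs to the methoxymethyl member. At B3LYP-D3(BJ)/def2-SVP the reaction energy of the methoxymethyl member is -68.2 kcal/mol and that of the isopropyl member -67.7 kcal/mol, 0.5 kcal/mol from each other: no lower member is named. Run the isopropyl member's reaction forwards and the methoxymethyl member's backwards, on paper: the energy of that exchange is the isopropyl member's reaction energy less the methoxymethyl member's. The shifts from B3LYP/def2-SVP to B3LYP-D3(BJ)/def2-SVP are -7.5 kcal/mol (the methoxymethyl member) and -9.9 kcal/mol (the isopropyl member); the difference reads +2.9 kcal/mol at B3LYP/def2-SVP and +0.5 kcal/mol at B3LYP-D3(BJ)/def2-SVP and so changes by 2.4 kcal/mol. Within the class (566 counted pairs from 461 reactions), signs aside, the median is 8.4 kcal/mol for a reaction energy's shift and 0.7 kcal/mol for a difference's change, and 1.3 kcal/mol bounds the change in eight pairs out of ten; a lower member can be named at B3LYP/def2-SVP in 429 pairs: at B3LYP-D3(BJ)/def2-SVP the same member is lower in 390, the other in 1, and the call is too close in 38; this pair is part of that count. Given a further pair from this class, the difference at B3LYP/def2-SVP serves as the estimate at B3LYP-D3(BJ)/def2-SVP, to within 1.3 kcal/mol eight times out of ten; the lower member stays the lower in 390 of 429 pairs that can be ranked; for a single reaction energy the median shift is 8.4 kcal/mol, two times the difference's 0.7 kcal/mol or more; the counts compare one setting with the other and give no verdict on either level. Carried over unchanged, this pair's difference would be off by 2.4 kcal/mol, outside the 1.3 kcal/mol allowed; the methoxymethyl member lies lower at B3LYP/def2-SVP, while at B3LYP-D3(BJ)/def2-SVP no lower member can be named.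

How often such an estimate holds was counted on some computed cases of the class; for further cases it may hold less often.

The def2-SVP basis is too small for the bonds of oxidised sulfur. B3LYP-D3(BJ)/def2-SVP puts the reaction energies too low: on the same geometries ωB97M-V/def2-TZVP gives -56.2 kcal/mol for the methoxymethyl member and -55.9 kcal/mol for the isopropyl member.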